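The reactant `C[N:4]([CH:3]=O)[C:2](=O)[OH:1]` has a single nitrogen, N4, that carries three carbon substituents: a methyl group, the formyl carbon C3 and the carboxyl carbon C2. C3 bears one hydrogen and a doubly bonded oxygen. C2 bears a doubly bonded oxygen and the hydroxyl oxygen O1, which keeps its hydrogen on both sides of the equation. The products are `C[N:4]=[C:2]=O` and `O=[CH:3][OH:1]`. Reading one side against the other gives the list of changes. C3-O1 forms, so the hydroxyl group ends up on the formyl carbon. N4-C3 breaks, which releases the formyl unit from nitrogen. C2-O1 breaks, which leaves C2 with two neighbours, its oxygen and N4. N4-C2 rises to a double bond in the nitrogen-containing product. The four labelled atoms are joined in the order O1, C2, N4, C3, and the new bond links the two ends of this chain, so the reacting atoms form a ring of four atoms at the transition state.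

The drawn structures leave several things open. How many stages does the path have? Where on the path does the transition state lie? How far have the new bond and the breaking bond at C3 come when it is reached? And how high is the barrier?

Two conventions are needed for what comes next. For the bonds, bond orders are Wiberg bond orders in the IAO basis and charges are IAO charges. For the energies, energies are given in electronic energy at B3LYP-D3(BJ)/def2-SVP in the gas phase, unless something else is named, and a barrier is counted from the minimum at the reactant end of the path.

The path is taken from the reactant end, and the thing to look at there is the gap between O1 and C3 beside the two bonds that are to break. The calculation finds that at 1% of the stretch of the path in which the bonds change the electronic energy at B3LYP-D3(BJ)/def2-SVP in the gas phase is 13.4 kcal/mol above the minimum at the reactant end of the path, with C3-O1 at 2.43 Å (bond order 0.02), N4-C3 at 1.43 Å (0.99), C2-O1 at 1.36 Å (1.03).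

The next thing to look at is the same set of three contacts in the middle of the stretch, where the separation of O1 from C3 can be set beside its separation from C2. The calculation finds that at 50% of that stretch the energy is 48.7 kcal/mol, with C3-O1 at 1.83 Å (bond order 0.30), N4-C3 at 1.56 Å (0.79), C2-O1 at 1.56 Å (0.74).

The number of stages can now be settled: according to the calculation, along the path the bonds change in one stage. The markers for the individual bonds are these: C3-O1 is half changed at 64% of the stretch of the path in which the bonds change, N4-C3 is half changed at 66% of that stretch, and C2-O1 is half changed at 61% of that stretch.

As for the location of the saddle point, the calculation shows that the transition state comes at 69% of that stretch. In terms of bond progress, judged by how far the bond changes have come, the transition state is late. For the two bonds that meet at the formyl carbon, the calculation finds that C3-O1 and N4-C3 are about equally far along at the transition state.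

There remains the height of the climb through the ring of four atoms. The calculation gives a barrier of 65.1 kcal/mol in electronic energy above the minimum at the reactant end of the path at B3LYP-D3(BJ)/def2-SVP in the gas phase. A single-point energy on the same geometries gives a barrier of 65.2 kcal/mol in electronic energy above the minimum at the reactant end of the path at ωB97M-V/def2-TZVP//B3LYP-D3(BJ)/def2-SVP in the gas phase.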